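The reactant `O=C1C[C@H](c2ccoc2)O1` is drawn as a four-membered ring of three carbons and one oxygen, and one of those carbons is a carbonyl carbon. The labelled form `O=[C:1]1[CH2:7][C@H:6](c2ccoc2)[O:8]1` shows the neighbours. C1 carries the exocyclic oxygen and is bonded to the methylene carbon C7 and to the ring oxygen O8. C6 stands between C7 and O8, and it bears one hydrogen and a furan ring.

Which bonds change on the way to `[CH2:7]=[C:1]=O` and `[O:8]=[CH:6]c1ccoc1`? C7-C6 breaks and O8-C1 breaks, so the ring splits into two molecules. C7-C1 rises to a double bond, and C6-O8 rises to a double bond. The furan ring is drawn the same on both sides, and in the product it carries C6 as an aldehyde carbon.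

On which structures do the energies stand? The saddle point and the minima on both sides were optimised at B3LYP-D3(BJ)/def2-SVP in the gas phase, and every other level here is a single point on those geometries. Energies are given in electronic energy at B3LYP-D3(BJ)/def2-SVP in the gas phase, unless something else is named, and a barrier is counted from the reactant at its lowest located minimum.

What does the dispersion term do to the barrier of this step? At B3LYP-D3(BJ)/def2-SVP, in electronic energy, the D3(BJ) dispersion term moves the barrier, counted from the reactant at its lowest located minimum, by 0.0 kcal/mol, which counts as about the same.

What does going from the geometry's own level to M06-2X/6-311+G(d,p) do to this barrier? In electronic energy in the gas phase, the change from B3LYP-D3(BJ)/def2-SVP to M06-2X/6-311+G(d,p)//B3LYP-D3(BJ)/def2-SVP raises the barrier, counted from the reactant at its lowest located minimum, by 6.4 kcal/mol.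

And what does going to M06-2X/def2-TZVP do, a level whose name differs from the one before it in the basis set? In electronic energy in the gas phase, the change from B3LYP-D3(BJ)/def2-SVP to M06-2X/def2-TZVP//B3LYP-D3(BJ)/def2-SVP raises the barrier, counted from the reactant at its lowest located minimum, by 6.1 kcal/mol.

How high, then, is the barrier itself at each of these levels? The ring-opening step starts with a barrier in electronic energy above the reactant at its lowest located minimum at B3LYP-D3(BJ)/def2-SVP in the gas phase that comes to 45.8 kcal/mol. Next in the same order stands a barrier in electronic energy above the reactant at its lowest located minimum at B3LYP/def2-SVP//B3LYP-D3(BJ)/def2-SVP in the gas phase that comes to 45.9 kcal/mol. Then comes a barrier in electronic energy above the reactant at its lowest located minimum at M06-2X/6-311+G(d,p)//B3LYP-D3(BJ)/def2-SVP in the gas phase that comes to 52.2 kcal/mol. The order closes with a barrier in electronic energy above the reactant at its lowest located minimum at M06-2X/def2-TZVP//B3LYP-D3(BJ)/def2-SVP in the gas phase that comes to 51.9 kcal/mol.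

What lies between the two sides of the reaction, the four-membered ring on one side and the ketene and the aldehyde on the other? The calculation finds a reaction energy of 26.5 kcal/mol in electronic energy between the separate, relaxed molecules of the two sides at B3LYP-D3(BJ)/def2-SVP in the gas phase. Next stands a reaction energy of 22.5 kcal/mol in electronic energy between the separate, relaxed molecules of the two sides at B3LYP/def2-SVP//B3LYP-D3(BJ)/def2-SVP in the gas phase. Then comes a reaction energy of 26.8 kcal/mol in electronic energy between the separate, relaxed molecules of the two sides at M06-2X/6-311+G(d,p)//B3LYP-D3(BJ)/def2-SVP in the gas phase. The series closes with a reaction energy of 26.6 kcal/mol in electronic energy between the separate, relaxed molecules of the two sides at M06-2X/def2-TZVP//B3LYP-D3(BJ)/def2-SVP in the gas phase.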